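In the reaction `CC(=O)O[C:3]1=[CH:4][CH:2]=[CH:5][CH2:8][S:1]1>>CC(=O)O[C:3](/[CH:4]=[CH:2]\[CH:5]=[CH2:8])=[S:1]`, the ester group is joined through its oxygen to C3, the ring carbon that is bonded to S1 and double-bonded to C4. On the other side of S1 stands C8, a methylene carbon and the one saturated atom of the six-membered ring. C8 is bonded to C5, which carries a double bond to C2. Comparing the two drawings, S1-C8 breaks and S1-C3 rises to a double bond. C8-C5 and C2-C4 each rise to a double bond as well, while C5-C2 and C4-C3 each drop to a single bond.

The step drawn here, read from left to right, is a six-electron ring opening of a 2H-thiopyran, in which the bond from sulfur to the saturated ring carbon breaks, to an open-chain thiocarbonyl compound with a cis middle double bond.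

From these structures the forecaster reasoned that the ester oxygen would donate into the forming carbon-sulfur double bond. That donation should ease both the saddle point and the open product. The forecaster judged the new double bond weak beside the bonds it replaces, and it concluded that the closed ring should be the more stable isomer. The opening was therefore expected to be uphill, with the ester donation keeping the cost in check. The barrier should reflect partial cleavage of a fairly strong carbon-sulfur single bond. It would also be eased by the ester group and by the long, polarizable sulfur bond.

How high does the saddle point stand above the ring? The setting, unless another is named: electronic energy, ωB97M-V/def2-TZVP//B3LYP-D3(BJ)/def2-SVP, the gas phase, with a barrier measured from the reactant at its lowest located minimum. Keeping the structures of the saddle point and of the minima on both sides as B3LYP-D3(BJ)/def2-SVP gave them, the barrier in electronic energy above the reactant at its lowest located minimum in the gas phase is 22.8 kcal/mol at B3LYP-D3(BJ)/def2-SVP, 22.2 kcal/mol at B3LYP-D3(BJ)/6-31G(d), 22.5 kcal/mol at B3LYP-D3(BJ)/def2-TZVP, 27.7 kcal/mol at M06-2X/6-311+G(d,p) and 29.5 kcal/mol at ωB97M-V/def2-TZVP. The final value in that series belongs to the setting just named. The blind forecast of 28.0 kcal/mol for the barrier in electronic energy above the reactant at its lowest located minimum at ωB97M-V/def2-TZVP//B3LYP-D3(BJ)/def2-SVP in the gas phase proved 1.5 kcal/mol too low, which counts as a hit.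

The other levels can each be set against the level of the geometry. For the first pair, going from B3LYP-D3(BJ)/def2-SVP to B3LYP-D3(BJ)/6-31G(d)//B3LYP-D3(BJ)/def2-SVP, in electronic energy in the gas phase, moves the barrier, counted from the reactant at its lowest located minimum, by 0.6 kcal/mol: the two values count as about the same. Next in the series, going from B3LYP-D3(BJ)/def2-SVP to B3LYP-D3(BJ)/def2-TZVP//B3LYP-D3(BJ)/def2-SVP, in electronic energy in the gas phase, moves the barrier, counted from the reactant at its lowest located minimum, by 0.3 kcal/mol: the two values count as about the same. Last in the series, going from B3LYP-D3(BJ)/def2-SVP to M06-2X/6-311+G(d,p)//B3LYP-D3(BJ)/def2-SVP, in electronic energy in the gas phase, raises the barrier, counted from the reactant at its lowest located minimum, by 4.9 kcal/mol.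

Where the step leads remains to be said. The path ends at a 20.6 kcal/mol reaction energy between the minima at the two ends of the path, in electronic energy at ωB97M-V/def2-TZVP//B3LYP-D3(BJ)/def2-SVP in the gas phase. The geometry's own level gives a 15.6 kcal/mol reaction energy between the minima at the two ends of the path, in electronic energy at B3LYP-D3(BJ)/def2-SVP in the gas phase. The step also comes with a 14.1 kcal/mol reaction energy between the reactant and the product, each at its lowest located minimum, in electronic energy at ωB97M-V/def2-TZVP//B3LYP-D3(BJ)/def2-SVP in the gas phase. The blind forecast of 8.0 kcal/mol for the reaction energy in electronic energy between the reactant and the product, each at its lowest located minimum at ωB97M-V/def2-TZVP//B3LYP-D3(BJ)/def2-SVP in the gas phase proved 6.1 kcal/mol too low.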